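The question is how high the barriers are that lead from `CC=C=O` and `O=CC(F)(F)F` to the trans lactone and to the cis lactone, and in what the two transition states differ.

In the ketene `C[CH:8]=[C:6]=O` a methyl group sits on C8, and C8 is doubly bonded to C6, which carries the ketene oxygen. In the aldehyde `FC(F)(F)[CH:2]=[O:5]` a trifluoromethyl group sits on C2, and C2 is doubly bonded to O5. C8 and C2 each bear one hydrogen and one substituent, and each becomes a stereocentre in the product. Two bonds form, C8-C2 and C6-O5. C8-C6 drops to a single bond, and C2-O5 drops to a single bond. The product is a four-membered lactone. C8, C2, O5 and C6 make up its ring, and the oxygen on C6 stays outside the ring as the carbonyl oxygen.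

The same bonds change on both paths, and the paths go by the names of their products. The trans lactone path runs `C[CH:8]=[C:6]=O.FC(F)(F)[CH:2]=[O:5]>>C[C@@H:8]1[C:6](=O)[O:5][C@H:2]1C(F)(F)F` and ends in `C[C@@H]1C(=O)O[C@H]1C(F)(F)F`. The cis lactone path runs `C[CH:8]=[C:6]=O.FC(F)(F)[CH:2]=[O:5]>>C[C@H:8]1[C:6](=O)[O:5][C@H:2]1C(F)(F)F` and ends in `C[C@H:8]1[C:6](=O)[O:5][C@H:2]1C(F)(F)F`. As drawn, the two products differ in the configuration at C8 alone. The methyl group and the trifluoromethyl group stand on opposite sides of the ring in the trans lactone and on the same side in the cis lactone.

The forecaster pictured the aldehyde coming in roughly at right angles to the ketene. The forecaster reasoned that the methyl group on C8 would then lie out of the way of the incoming aldehyde. The trifluoromethyl group on C2 should prefer to sit away from the ketene oxygen. The forecaster thought that closure of the ring from this orientation would bring the two groups to the same side. The forecaster judged that the cis lactone would be the natural product of this approach. Two such groups side by side should carry some penalty on the cis path, and the forecaster reasoned that the trans path would recover part of it. The forecaster judged that the preference for cis would outweigh this penalty. The forecaster expected that the cis lactone path would have the lower barrier.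

Unless something else is named, an energy here is an electronic energy at ωB97M-V/def2-TZVP on geometries from B3LYP-D3(BJ)/def2-SVP in the gas phase, and a barrier is counted from the separated molecules. Now the two barriers: the blind forecast that the cis lactone path would have the lower barrier does not hold: the barrier in electronic energy above the separated molecules at ωB97M-V/def2-TZVP//B3LYP-D3(BJ)/def2-SVP in the gas phase on the cis lactone path, 17.7 kcal/mol, and that on the trans lactone path, 17.9 kcal/mol, are about the same.

Bond orders are Wiberg bond orders in the IAO basis and charges are IAO charges, at B3LYP-D3(BJ)/def2-SVP. The next question is how far the two forming bonds have come at each saddle point. The optimised structures carry lengths of 2.03 Å for C8-C2 and 2.10 Å for C6-O5 at the transition state of the trans lactone path, and lengths of 1.99 Å for C8-C2 and 2.17 Å for C6-O5 at the transition state of the cis lactone path. For the position along the path, the transition state is early in both paths.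

How far apart do the two barriers lie? The barrier in electronic energy above the separated molecules at ωB97M-V/def2-TZVP//B3LYP-D3(BJ)/def2-SVP in the gas phase of the trans lactone path and that of the cis lactone path lie 0.2 kcal/mol apart, which counts as about the same. On that gap, the cis lactone path and the trans lactone path lie too close to name a winner.

The remaining questions set the two saddle points side by side. Start with the carbon-carbon bond: C8-C2 at the transition state of the trans lactone path, 2.03 Å, is longer than that bond at the transition state of the cis lactone path, 1.99 Å. Then the carbon-oxygen bond: C6-O5 at the transition state of the trans lactone path, 2.10 Å, is shorter than that bond at the transition state of the cis lactone path, 2.17 Å. Taking the two forming bonds of one structure, at the transition state of the cis lactone path, C6-O5 is less advanced than C8-C2.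

The charges are the next thing to look at. For the three carbons, the two paths are about the same in the charge on C8, the charge on C6 and the charge on C2, all at the transition state. For the aldehyde oxygen, the charge on O5 at the transition state of the trans lactone path, -0.50 e, is more positive than that at the transition state of the cis lactone path, -0.53 e.

Beyond the saddle points lie the two lactones. For these products, the reaction energy in electronic energy between the separate, relaxed molecules of the two sides at ωB97M-V/def2-TZVP//B3LYP-D3(BJ)/def2-SVP in the gas phase on the trans lactone path, -41.1 kcal/mol, is lower than that on the cis lactone path, -40.0 kcal/mol. Last, the barriers once more: the barrier in electronic energy above the separated molecules at B3LYP-D3(BJ)/def2-SVP in the gas phase on the cis lactone path, 15.4 kcal/mol, and that on the trans lactone path, 15.5 kcal/mol, are about the same.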